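Let us begin with what the two paths share. Both start from the same molecule, `Fc1cc(F)cc(/[CH:9]=[CH:2]/[O:3][CH2:1][CH:4]=[CH2:7])c1`. You see an allyl group bound through its methylene carbon C1 to the oxygen O3, and O3 bound in turn to the vinyl carbon C2, whose partner C9 carries the difluorophenyl ring. Follow the chain: C9, C2, O3, C1, C4, C7. What has to happen along it? C9-C7 forms and O3-C1 breaks. In the drawn structures C2-O3 rises to a double bond, and C1-C4 rises to a double bond as well. C9-C2 drops to a single bond, and C4-C7 drops to a single bond. The whole change, on the chair path, is `Fc1cc(F)cc(/[CH:9]=[CH:2]/[O:3][CH2:1][CH:4]=[CH2:7])c1>>Fc1cc(F)cc([C@@H:9]([CH2:7][CH:4]=[CH2:1])[CH:2]=[O:3])c1`.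

Where is the fork, then? The bonds are the same on both sides. At the transition state the reacting atoms form a ring of six atoms, and that ring has either the chair shape or the boat shape. C9 becomes a stereocentre: as drawn, the chair path ends at `C=CC[C@@H](C=O)c1cc(F)cc(F)c1`, the boat path at `C=CC[C@H](C=O)c1cc(F)cc(F)c1`. These are mirror images, and since the reactant is achiral, each path gives both equally. You can now put the open questions. How far apart are the ends of the changing bonds at each saddle point? Which of the two bonds has come further? How high is each barrier?

Take the chair path. Its optimised saddle point has lengths of 2.39 Å for C9-C7 and 1.96 Å for O3-C1 at the chair transition state. A word on terms: by bond order is meant the Wiberg bond order in the IAO basis, by charge the IAO charge, at B3LYP-D3(BJ)/def2-SVP. As for progress, O3-C1 is further along than C9-C7 at the chair transition state.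

Now the boat path. There the saddle point has lengths of 2.46 Å for C9-C7 and 2.02 Å for O3-C1 at the boat transition state. Which bond has come further here? In the calculation, at the boat transition state, O3-C1 is further along than C9-C7. On the position along the way, the transition state is central in both paths.

Now you need energies, and a convention for them: barriers are counted from the reactant at its lowest located minimum; unless something else is named they are given in electronic energy, in the gas phase, at ωB97M-V/def2-TZVP//B3LYP-D3(BJ)/def2-SVP. With that in hand, the calculation finds that from the boat path to the chair path the barrier in electronic energy above the reactant at its lowest located minimum at ωB97M-V/def2-TZVP//B3LYP-D3(BJ)/def2-SVP in the gas phase goes down by 4.5 kcal/mol, from 36.4 kcal/mol to 31.9 kcal/mol. The verdict reads plainly: the chair path is favoured over the boat path, of the paths computed.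

Do the two products differ in energy? By the computed values, the reaction energy in electronic energy between the separate, relaxed molecules of the two sides at ωB97M-V/def2-TZVP//B3LYP-D3(BJ)/def2-SVP in the gas phase on the boat path, -15.2 kcal/mol, and that on the chair path, -15.2 kcal/mol, are about the same.

What sets the two saddle points apart? Look at the charges of the four atoms at the ends of the changing bonds: the two paths are about the same in the charge on C9, the charge on O3, the charge on C1 and the charge on C7, all at the transition state. Turn to the lengths. For the new bond, C9-C7 at the chair transition state, 2.39 Å, is shorter than that bond at the boat transition state, 2.46 Å. For the bond that is given up, O3-C1 at the boat transition state, 2.02 Å, is longer than that bond at the chair transition state, 1.96 Å.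

Does the C9-C7 distance at the transition state go along with the barrier?

In this pair the lower barrier in electronic energy above the reactant at its lowest located minimum at ωB97M-V/def2-TZVP//B3LYP-D3(BJ)/def2-SVP in the gas phase goes with the shorter C9-C7 distance at the transition state.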